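Start with what sits on the reacting atoms in this reaction: `[CH:4]#[N+:7][CH2-:8].C[C:3]#[C:1]c1ccccc1F>>C[C:3]1=[C:1](c2ccccc2F)[CH:4]=[N:7][CH2:8]1`. On the alkyne you find a methyl group at C3 and a phenyl ring at C1, and that ring bears a fluorine on the carbon next to its point of attachment. The step drawn here, read from left to right, is a 1,3-dipolar cycloaddition of a nitrile ylide to an alkyne. What does the ylide carry? C4, at one terminus, bears a hydrogen; C8, at the other, is a methylene carbon with the formal negative charge; and N7, between them, has the formal positive charge. Which bonds are new? C4-C1 forms and C8-C3 forms, so each terminus of the ylide is joined to one alkyne carbon. And what do you get? You get a neutral five-membered ring of C1, C3, C8, N7 and C4. In it, C1-C3 is a double bond, with the fluorophenyl group on C1 and the methyl group on C3. C4 bears its hydrogen and a double bond to nitrogen, and C8 is a ring methylene. Counted from the separated molecules: electronic energies, gas phase, geometries from B3LYP-D3(BJ)/def2-SVP throughout. This step's barrier is 11.7 kcal/mol at M06-2X/def2-TZVP and 11.1 kcal/mol at ωB97M-V/def2-TZVP: it moves by -0.6 kcal/mol. Among the 143 steps of its class computed alike the median move is -0.4 kcal/mol; between -0.7 kcal/mol and 0.0 kcal/mol lie eight of ten: this step lies inside that span. A small median move, -0.4 kcal/mol: the allowance is what to mind; take the barrier at M06-2X/def2-TZVP of a next step computed alike and add the median of its class; the barrier at ωB97M-V/def2-TZVP should lie within 0.4 kcal/mol of that: the sum lay that near in eight of ten or more of the steps counted. For this step the sum of 11.7 kcal/mol and the median is 11.3 kcal/mol; the barrier at ωB97M-V/def2-TZVP is 11.1 kcal/mol, 0.2 kcal/mol away, within the allowance; without the median the distance is 0.6 kcal/mol. This step is not among the 143 steps counted.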